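The question is how high the barrier of the step `C1(C(OC)=O)=C(NC(C)=C(C(OC)=O)C1c1n2c(C)c(C)sc2n[c:4]1[Cl:9])C.CCC[NH2:8]>>n1c2n(c([c:4]1[NH2+:8]CCC)C1C(C(OC)=O)=C(NC(C)=C1C(=O)OC)C)c(c(C)s2)C.[Cl-:9]` is, and how long C4-N8 and C4-Cl9 are at its transition state.

The forecaster reasoned that charge had to separate within the pair in the gas phase. It thought that no base was there to remove a proton. The forecaster judged the substrate poorly activated. It judged the fused imidazole-thiazole system electron-rich because its bridgehead nitrogen and its sulfur should both donate into the ring. Only the neighbouring ring nitrogen should accept negative charge from C4, and that help should be modest. The forecaster argued that the ester groups could offer no help across the saturated carbon.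

The forecaster expected the ion pair of the products to lie above the reactants. From this it inferred a late, product-like transition state. The forecaster concluded that C4-N8 should be close to formed at that point, and that C4-Cl9 should be strongly stretched. It reasoned that an electron-rich ring, a neutral nucleophile and the gas phase should all push the barrier up.

The step is an attack of a neutral amine on a heteroaryl carbon that bears chlorine. In the drawn step C4-N8 forms and C4-Cl9 breaks. N8 carries a formal positive charge in the product, and chloride stands apart as an anion.

The source of both energies and geometries is OrbMol v2, which is a neural network potential. The zero is the partners' complex, in gas-phase electronic energy.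

The calculation gives the step a barrier of 42.6 kcal/mol. The blind forecast of 47.0 kcal/mol for the barrier lay 4.4 kcal/mol too high. The barrier counts from one arrangement and conformer of the partners, and a lower one may exist.

Now the two changing bonds. Bond orders (Wiberg) and charges come from GFN2-xTB. The saddle point has C4-N8 with a bond order of 0.52 in the transition state and C4-Cl9 with a bond order of 0.71.

For the bond to chlorine, the reactant side shows a C4-Cl9 separation of 1.72 Å at the path's reactant end. The saddle point has C4-Cl9 at 1.96 Å in the transition structure. The forecast of 2.38 Å for C4-Cl9 lay 0.42 Å too long.

The bond to nitrogen comes next, and the product side shows C4-N8 of length 1.44 Å at the product end of the path. The optimised saddle point shows a C4-N8 separation of 1.78 Å in the transition structure. The guess of 1.60 Å for C4-N8 proved 0.18 Å too short. The potential stands in for ωB97M-V in def2-TZVPD. A shift fitted to DFT on related steps lowered the energy of the saddle point by three tenths of a kcal/mol.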